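A: The forecaster saw the structures, the bonds that change, the level and the medium. It saw no number of the calculation. Here is what it had in front of it: `Cc1ccc([C@@H]2[C@H]3CCC[C@](C)(/C3=N/O)[C@@H](c3ccc(C)cc3)[N@+:2]2([CH2:5][CH:8]=[CH2:7])[O-:9])cc1>>c1cc([C@H]2[N:2]([C@H](c3ccc(C)cc3)[C@@]3(C)/C([C@@H]2CCC3)=N/O)[O:9][CH2:7][CH:8]=[CH2:5])ccc1C`.

B: What can anyone read off that drawing?

A: In the reactant N2 carries a formal positive charge, and O9, bonded to it, carries a formal negative charge. N2 also bears C5 of the allyl group and two ring carbons, each with a tolyl group. The allyl group runs from C5 through C8 to C7, with the double bond between C8 and C7. In the product O9 links N2 to C7, N2 is neutral, and the double bond lies between C8 and C5. So C7-O9 forms, C5-N2 breaks, C7-C8 becomes a single bond and C8-C5 turns into a double bond.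

B: What kind of step is it?

A: The drawing shows a [2,3]-sigmatropic shift of an N-allyl amine oxide.

B: And what did the forecaster make of the barrier?

A: The forecaster reasoned that internal charge attraction in the gas phase would stabilise the polarised reactant, and that this charge would have to be largely given up at the transition state. It argued that the two tolyl-bearing carbons beside N2 would weaken C5-N2 and bring the barrier down. It mistakenly thought that the oxime hydroxyl group would interact with O9 in the reactant and push the barrier up, though the bicyclic frame holds that group too far from O9 for a hydrogen bond. The forecaster judged that these factors would balance into one figure.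

B: And the geometry of the transition state?

A: The forecaster pictured an early, slightly dissociative, concerted shift. It expected C5-N2 to be stretched and C7-O9 to remain the longer of the two.

B: Now the calculation. What stands behind its numbers?

A: The neural network potential OrbMol v2 provided both energies and geometries. The measure is gas-phase electronic energy, from the minimum on the reactant side.

B: How large is the barrier?

A: The calculation finds a 22.4 kcal/mol barrier. The blind forecast of 16.0 kcal/mol for the barrier was 6.4 kcal/mol too low. The path was followed from a single starting conformer.

B: And the balance between the two sides?

A: The product side comes with a -14.3 kcal/mol reaction energy, from the first minimum to the last.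

B: Now the bonds at the transition state, beginning with the allyl carbons.

A: The bond orders are Wiberg values, taken from GFN2-xTB. The saddle point shows a bond order of 1.44 for C8-C5 in the transition state and a bond order of 1.47 for C7-C8.

B: And the bond to nitrogen?

A: The transition state has a bond order of 0.38 for C5-N2. The reactant has C5-N2 measuring 1.51 Å at the reactant end. The saddle point stands at a C5-N2 distance of 2.00 Å at the saddle point. The guess of 1.98 Å for C5-N2 ended up 0.02 Å too short.

B: That leaves the bond to oxygen. What do the pictures give for C7-O9?

A: The transition state has a bond order of 0.39 for C7-O9. The product has C7-O9 at 1.43 Å at the path's end. The saddle point stands at a C7-O9 distance of 2.00 Å at the transition state. The guess of 2.12 Å for C7-O9 was 0.12 Å too long. The potential imitates ωB97M-V/def2-TZVPD. A shift fitted to DFT on related steps lowered the energy of the saddle point by three tenths of a kcal/mol.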